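The ring of atoms in which the bonds change is assembled from two molecules: `Br[C:5]([CH:7]=[CH2:1])=[CH2:6].C1COC([CH:9]=[O:4])O1>>Br[C:5]1=[CH:7][CH2:1][O:4][C@H:9](C2OCCO2)[CH2:6]1`. At the saddle point the reacting atoms form a ring of six, endo in shape, and its members are C6, C5, C7, C1, O4 and C9. The step drawn here, read from left to right, is a hetero-Diels-Alder reaction of a diene with a heterodienophile.

What do the structures say must happen? In the left-hand molecule, C6, C5, C7 and C1 make a chain of four carbons with double bonds at C6-C5 and C7-C1, and bromine stands on C5. In the aldehyde, C9 is double-bonded to O4 and also carries a five-membered ring with two oxygens. Two bonds form: C6-C9 and C1-O4. C5-C7 rises to a double bond. C6-C5 drops to a single bond, C7-C1 drops to a single bond, and C9-O4 drops to a single bond.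

Where on the energy surface was this saddle point located? Its geometry and those of the minima on both sides were optimised at B3LYP-D3(BJ)/def2-SVP, and every other level here is a single point on those geometries. What does each of those levels do to the barrier? What barrier stands at each level, and what reaction energy? Unless the sentence names something else, read every energy as electronic energy at B3LYP-D3(BJ)/def2-SVP in the gas phase and every barrier as measured from the separated molecules.

The shifts settle the first of these questions. The first level to take shares its basis set with the geometry's own level. Set against B3LYP-D3(BJ)/def2-SVP, ωB97X-D/def2-SVP//B3LYP-D3(BJ)/def2-SVP raises the barrier, counted from the separated molecules, by 3.5 kcal/mol; both barriers are in electronic energy in the gas phase. The second level has the functional of the first, paired with the other basis set in this comparison. Set against B3LYP-D3(BJ)/def2-SVP, ωB97X-D/def2-TZVP//B3LYP-D3(BJ)/def2-SVP raises the barrier, counted from the separated molecules, by 7.8 kcal/mol; both barriers are in electronic energy in the gas phase. The third level has another functional on the basis set of the second. Set against B3LYP-D3(BJ)/def2-SVP, ωB97M-V/def2-TZVP//B3LYP-D3(BJ)/def2-SVP raises the barrier, counted from the separated molecules, by 6.4 kcal/mol; both barriers are in electronic energy in the gas phase.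

What, then, is the barrier itself at each level? The level of the optimisation assigns this step a barrier that comes to 13.2 kcal/mol in electronic energy above the separated molecules at B3LYP-D3(BJ)/def2-SVP in the gas phase. The first single point assigns it a barrier that comes to 16.7 kcal/mol in electronic energy above the separated molecules at ωB97X-D/def2-SVP//B3LYP-D3(BJ)/def2-SVP in the gas phase. The second single point assigns it a barrier that comes to 21.0 kcal/mol in electronic energy above the separated molecules at ωB97X-D/def2-TZVP//B3LYP-D3(BJ)/def2-SVP in the gas phase. The third single point assigns it a barrier that comes to 19.6 kcal/mol in electronic energy above the separated molecules at ωB97M-V/def2-TZVP//B3LYP-D3(BJ)/def2-SVP in the gas phase.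

Now the two ends of the step, with the levels in the same order. The level of the optimisation assigns the step a reaction energy that comes to -34.2 kcal/mol in electronic energy between the separate, relaxed molecules of the two sides at B3LYP-D3(BJ)/def2-SVP in the gas phase. The first single point assigns it a reaction energy that comes to -40.0 kcal/mol in electronic energy between the separate, relaxed molecules of the two sides at ωB97X-D/def2-SVP//B3LYP-D3(BJ)/def2-SVP in the gas phase. The second single point assigns it a reaction energy that comes to -32.6 kcal/mol in electronic energy between the separate, relaxed molecules of the two sides at ωB97X-D/def2-TZVP//B3LYP-D3(BJ)/def2-SVP in the gas phase. The third single point assigns it a reaction energy that comes to -33.7 kcal/mol in electronic energy between the separate, relaxed molecules of the two sides at ωB97M-V/def2-TZVP//B3LYP-D3(BJ)/def2-SVP in the gas phase.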